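`CC(C)[C:3](C)=[C:9]=O.[CH2:8]=[O:6]`

Here is the step, and your task is to find the bonds to be made and broken at C3, C9, C8 and O6: `CC(C)[C:3](C)=[C:9]=O.[CH2:8]=[O:6]>>CC(C)[C@@:3]1(C)[C:9](=O)[O:6][CH2:8]1`. As drawn, from left to right, this step is a [2+2] cycloaddition of a ketene with a carbonyl compound to a beta-lactone. What is new on the product side? C3-C8 and C9-O6 are new bonds. What is gone? C3-C9 drops to a single bond, and C8-O6 drops to a single bond. Who are the partners? On the left you have the ketene `C[C:3](=[C:9]=O)C(C)C`, where C3 carries a methyl group and an isopropyl group, and C9 carries the ketene oxygen. Beside it stands formaldehyde, `[CH2:8]=[O:6]`, with two hydrogens on C8. On the right stands one molecule, the beta-lactone `CC(C)[C@:3]1(C)[CH2:8][O:6][C:9]1=O`, with a four-membered ring of three carbons and one oxygen. And C3? In the product it bears four different groups, and the drawing gives it one configuration.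

All energies are electronic energies in the gas phase; by reaction energy is meant the difference between the separate, relaxed molecules of the two sides; the geometries come from B3LYP-D3(BJ)/def2-SVP and stay the same at both levels. The reaction energy of this step is -34.3 kcal/mol at B3LYP/def2-SVP, -39.2 kcal/mol at B3LYP-D3(BJ)/def2-SVP: a shift of -4.9 kcal/mol. Among the 383 steps counted for this class, the shift has a median of -5.6 kcal/mol, eight of ten from -7.2 kcal/mol to -4.3 kcal/mol; this step, one of those counted, lies inside that span. As to a further step of the class, the estimate of the reaction energy at B3LYP-D3(BJ)/def2-SVP is the value at B3LYP/def2-SVP less 5.6 kcal/mol, give or take 1.6 kcal/mol, as far as that span reaches from the median; it is the shift's spread that the margin measures: how near either level comes to the true value is another matter. On this step: -34.3 kcal/mol less 5.6 kcal/mol gives -39.9 kcal/mol; the calculation at B3LYP-D3(BJ)/def2-SVP has -39.2 kcal/mol, 0.7 kcal/mol away, inside the margin.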